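Question: for the closure of `Cc1nc(N)c(O)[nH]1` to `CC12N=C(N)C1(O)N2`, how high is the barrier, how long is the forming bond at the saddle point, and where on the path does that saddle point lie?

The forecaster could see the two drawn structures, the list of bonds that change, and the method that was to be used. It could see no energy, no distance and no bond order. The labelled reaction is `C[c:9]1[nH][c:8](O)[c:5](N)[n:4]1>>C[C:9]12N[C:8]1(O)[C:5](N)=[N:4]2`. In the reactant, C8 and C9 are the two ring carbons on either side of the ring nitrogen that bears a hydrogen. C8 carries the hydroxyl group, C9 the methyl group, and C5 the amino group. In the product C8-C9 forms. This new bond divides the five-membered ring as drawn into a three-membered ring and a four-membered ring. No bond of the drawn reactant is broken on the way.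

The forecaster reasoned that the reactant ring is stabilised by delocalisation, and that the amino and hydroxyl groups add to this stabilisation. It expected the product to give all of that up and to pay in addition for two small rings. The forecaster thought that the amino group next to the new double bond would return some stabilisation, but that this could not make up for what is given up. The forecaster concluded that the barrier should be very high. It also expected the ring to be puckered and the two carbons to be rehybridised before the new bond could bring any stabilising overlap. The forecaster inferred that the saddle point should be late, and that the forming bond should stand past the midpoint between its starting distance and its final single-bond length.

Now the calculation, beginning with geometry. The optimised saddle point has a single imaginary frequency of 431i cm-1, and the path has a single stage. It shows a C8-C9 distance of 1.92 Å at the transition state, against a C8-C9 distance of 1.47 Å at the product end of the path. On this length, the blind forecast of 1.80 Å for C8-C9 at the transition state is 0.12 Å shorter than the calculated value and counts as a hit.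

The next question is how far the electrons have moved at that geometry. A convention is needed here: by bond order is meant the Wiberg bond order in the IAO basis, by charge the IAO charge. The new bond appears as C8-C9 with a bond order of 0.46 at the transition state, and C8-C9 has made 44% of its change in bond order. Around the ring, the calculation finds C8-C5 with a bond order of 1.00, C5-N4 with a bond order of 1.52 and C9-N4 with a bond order of 1.02. The two carbons that join can be followed by their charges. One starts as C8 with a charge of 0.23 e at the reactant end of the path and is found as C8 with a charge of -0.04 e at the transition state. The other starts as C9 with a charge of 0.18 e at the reactant end of the path and is found as C9 with a charge of 0.36 e at the transition state. As to the place of the saddle point on the path, the blind forecast that the transition state would be late does not hold: the saddle point is central.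

The energies remain. For these, the level is B3LYP-D3(BJ)/def2-SVP in the gas phase and the energies are given in electronic energy, unless something else is named; a barrier is counted from the minimum at the reactant end of the path. The two ends of the path are separated by a reaction energy in electronic energy between the minima at the two ends of the path at B3LYP-D3(BJ)/def2-SVP in the gas phase that comes to 71.5 kcal/mol. Two single-point checks on the same geometries were made for the climb. One of them yields a 91.1 kcal/mol barrier in electronic energy above the minimum at the reactant end of the path at M06-2X/def2-TZVP//B3LYP-D3(BJ)/def2-SVP in the gas phase. The second yields an 89.7 kcal/mol barrier in electronic energy above the minimum at the reactant end of the path at ωB97M-V/def2-TZVP//B3LYP-D3(BJ)/def2-SVP in the gas phase. At the level of the geometry itself the molecule faces a 93.6 kcal/mol barrier in electronic energy above the minimum at the reactant end of the path at B3LYP-D3(BJ)/def2-SVP in the gas phase. The blind forecast of 72.0 kcal/mol for the barrier in electronic energy above the minimum at the reactant end of the path at B3LYP-D3(BJ)/def2-SVP in the gas phase lies 21.6 kcal/mol under the calculated value.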